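Acetaldehyde `CC=O` and propylamine `CCCN` react as `C[CH:9]=[O:3].N[CH2:8][CH2:6][CH3:5]>>C[CH:9]([OH:3])[CH2:8]N.[CH2:5]=[CH2:6]`. How high is the barrier, and how long are C8-C9, H5-O3, C8-C6 and C5-H5 at the transition state? The answer is wanted in the following convention. The saddle point and the energies are the RGD1 data set's: electronic energies at B3LYP-D3/TZVP in the gas phase, each side as the set optimised it, each molecule on its own. The set assigned the saddle point to this reaction with a trained classifier and reports no path followed from it at a DFT level. Bond orders (Wiberg, IAO basis) and IAO charges are ours, at B3LYP-D3(BJ)/def2-SVP on the set's geometries.

The solution begins with the drawn structures. In the reactants, C8 carries the amino group and is bonded to C6, C6 is bonded to C5, and C5 holds H5. In the aldehyde, C9 is doubly bonded to O3. In the products, C8 is bonded to C9, O3 holds the former H5, and C5 and C6 are the two carbons of ethylene. Two bonds form, C8-C9 and H5-O3. Two bonds break, C8-C6 and C5-H5. The reacting atoms H5, C5, C6, C8, C9 and O3 form a ring of six atoms at the transition state.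

What barrier would one estimate from this? The forecaster reasoned that an unactivated hydrogen and an ordinary carbon-carbon single bond are given up with little driving force, so the barrier should be very high. It reasoned that handing over a carbon group should cost more than handing over hydrogen, since C8 would have to bond to two carbons at once with poor overlap. The forecaster thought that the lone pair of the amino group could ease this somewhat. For the geometry, the forecaster expected both partial bonds at C8 to be long. It also expected C8-C6 to be strongly stretched, with C8-C9 expected to be slightly shorter.

The calculation finds a barrier of 89.0 kcal/mol above the separate reactants. The blind forecast of 85.0 kcal/mol for the barrier was 4.0 kcal/mol too low. The two sides differ by a reaction energy that comes to 13.4 kcal/mol. For the back reaction there is a reverse barrier above the separate products that comes to 75.6 kcal/mol.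

The optimised saddle point has lengths of 2.26 Å for C8-C9 and 1.36 Å for H5-O3 and 2.55 Å for C8-C6 and 1.27 Å for C5-H5 at the transition state. On the new carbon-carbon contact, the forecast of 2.10 Å for C8-C9 was 0.16 Å too short. For the bond to the departing ethylene unit: the forecast of 2.20 Å for C8-C6 was 0.35 Å too short. How far has each bond at C8 changed there? In bond order, C8-C6 has made 69% of its change in bond order, and C8-C9 has made 42% of its change in bond order.

Answer: a barrier of 89.0 kcal/mol above the separate reactants at B3LYP-D3/TZVP; C8-C9 at 2.26 Å and H5-O3 at 1.36 Å and C8-C6 at 2.55 Å and C5-H5 at 1.27 Å at the transition state.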